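`CC[B:3](CC)[CH2:1]/[CH:2]=[CH:5]/OC(F)(F)F`

On the board, boron B3 carries two ethyl groups and sits on the methylene end C1 of a chain of C1, C2 and C5, with a double bond between C2 and C5 and a trifluoromethoxy group on C5: `CC[B:3](CC)[CH2:1]/[CH:2]=[CH:5]/OC(F)(F)F`. The second member carries a methoxy group on C5 and is otherwise the same molecule: `CC[B:3](CC)[CH2:1]/[CH:2]=[CH:5]/OC`. We write the step for the first of them as `CC[B:3](CC)[CH2:1]/[CH:2]=[CH:5]/OC(F)(F)F>>CC[B:3](CC)[C@@H:5](OC(F)(F)F)[CH:2]=[CH2:1]`. We can read the changes straight off the drawing: B3-C5 forms, B3-C1 breaks, C2-C5 drops to a single bond and C1-C2 rises to a double bond. The methoxy member undergoes the same step. The group we vary stands directly on a reacting atom, C5, the carbon that takes up the new bond to B3.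

The forecaster reasoned that the allyl fragment would carry a partial positive charge at the transition state. It expected the methoxy oxygen to feed electron density into that fragment. It thought the three fluorines would pull on the oxygen lone pairs and leave a weaker donor. The forecaster concluded that the methoxy member would have the lower barrier; it guessed a gap as well.

The setting, unless another is named: electronic energy, ωB97M-V/def2-TZVP//B3LYP-D3(BJ)/def2-SVP, the gas phase, with a barrier measured from the reactant at its lowest located minimum. On the ordering of the pair, the blind forecast that the methoxy member would have the lower barrier does not hold: the barrier in electronic energy above the reactant at its lowest located minimum at ωB97M-V/def2-TZVP//B3LYP-D3(BJ)/def2-SVP in the gas phase for the methoxy member, 15.7 kcal/mol, is higher than that for the trifluoromethoxy member, 12.7 kcal/mol. The blind forecast of 3.0 kcal/mol for the gap by which the methoxy member would lie below the other, both barriers taken in electronic energy above the reactant at its lowest located minimum at ωB97M-V/def2-TZVP//B3LYP-D3(BJ)/def2-SVP in the gas phase, came out 6.0 kcal/mol too large. Stepping from one member to the other in the calculation, the barrier in electronic energy above the reactant at its lowest located minimum at ωB97M-V/def2-TZVP//B3LYP-D3(BJ)/def2-SVP in the gas phase of the methoxy member lies 3.0 kcal/mol above that of the trifluoromethoxy member.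

Now we walk over to the two transition states, and we need one more convention for them: bond orders are Wiberg bond orders in the IAO basis and charges are IAO charges, at B3LYP-D3(BJ)/def2-SVP. We start at C5, where the group was changed, with the forming bond B3-C5, and we hold it against the breaking bond B3-C1 in each member. Taking the trifluoromethoxy member, at the transition state of the trifluoromethoxy member, B3-C1 is less advanced than B3-C5. Taking the methoxy member, at the transition state of the methoxy member, B3-C1 is less advanced than B3-C5. How far have the two bonds come as a pair? Here the mean share of their change in bond order that the two forming and breaking bonds have made at the transition state of the methoxy member, 61%, is larger than that at the transition state of the trifluoromethoxy member, 55%. Where along the path do the two saddle points sit? We find that the transition state of the trifluoromethoxy member is central, and that the transition state of the methoxy member is late. For the reacting atoms and the evenness of the bond changes, the two members are about the same in the charge on B3, the charge on C1, the charge on C5 and the synchronicity, all at the transition state.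

Next we follow the step to where it ends: the reaction energy in electronic energy between the reactant and the product, each at its lowest located minimum at ωB97M-V/def2-TZVP//B3LYP-D3(BJ)/def2-SVP in the gas phase for the trifluoromethoxy member, 0.1 kcal/mol, is lower than that for the methoxy member, 6.0 kcal/mol. One more pair of barriers closes the board: the barrier in electronic energy above the reactant at its lowest located minimum at B3LYP-D3(BJ)/def2-SVP in the gas phase for the trifluoromethoxy member, 14.5 kcal/mol, is lower than that for the methoxy member, 17.9 kcal/mol.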